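In `C/[N:8]=[CH:3]/[C:9](Br)=[CH:5]\[O:6][SiH:1](C)C>>C[N:8](/[CH:3]=[C:9](/Br)[CH:5]=[O:6])[SiH:1](C)C`, N8-Si1 must form and O6-Si1 must break: what does the step do to the bonds between these atoms, and how high is its barrier? The step drawn here, read from left to right, is a 1,5-shift of a silyl group from oxygen to nitrogen. The reactant is an open chain that runs N8, C3, C9, C5, O6. N8 carries a methyl group and is double-bonded to C3, which bears one hydrogen. C3 is joined by a single bond to C9, which bears the bromine and is double-bonded to C5. C5 bears one hydrogen and is singly bonded to O6. O6 carries the silyl group, whose Si1 bears one hydrogen and two methyl groups. Si1 is bonded at the O6 end of the chain, and N8 stands at the other end. Along the chain, C5-O6 rises to a double bond, C9-C5 drops to a single bond, C3-C9 rises to a double bond and N8-C3 drops to a single bond. The product has an aldehyde group, made up of C5 and O6, and N8 now bears the methyl group, Si1 and C3 through three single bonds. Both barriers count from the reactant at its lowest located minimum, at B3LYP-D3(BJ)/def2-SVP in the gas phase, with geometries and harmonic frequencies of that level; in this class one molecule passes through the saddle point. To the electronic barrier is added the change in zero-point energy, the energy that a molecule's vibrations keep even at absolute zero. +0.6 kcal/mol: that is the correction of this step, whose barrier is 4.5 kcal/mol in electronic energy and 5.1 kcal/mol with zero-point energy. In the 38 steps counted for this class the median correction is +0.5 kcal/mol, four in five from +0.3 kcal/mol to +0.8 kcal/mol; this step's correction lies inside that range. Once 0.5 kcal/mol was added, the electronic barrier came within the margin, 0.3 kcal/mol, of the barrier with zero-point energy in at least four of five counted steps; estimate a further step likewise. Tried on this step: 4.5 kcal/mol and 0.5 kcal/mol add up to 5.0 kcal/mol; the calculation gives 5.1 kcal/mol: 0.1 kcal/mol off, inside the margin.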